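We start at the board with the drawing itself: `CC(=O)/[CH:1]=[CH:5]/[CH:4]=[CH2:9].CCC[CH:3]=[O:6]>>CCC[C@@H:3]1[CH2:9][CH:4]=[CH:5][C@@H:1](C(C)=O)[O:6]1`. The acetyl group sits on C1, at one end of the four-carbon chain, and C9 at the opposite end is a bare methylene. C3 carries the propyl group and a hydrogen, and it is doubly bonded to O6. Reading across to the product, we see that C9-C3 forms and that C1-O6 forms. The product ring holds six atoms: C3, C9, C4, C5, C1 and O6. In the drawing, C4-C5 rises to a double bond, while C9-C4, C5-C1 and C3-O6 each drop to a single bond. The acetyl group stays on C1 and the propyl group stays on C3.

As drawn, from left to right, this step is a hetero-Diels-Alder reaction of a diene with a heterodienophile.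

The transition state we follow is exo, with the acetyl carbonyl group s-cis to the C5-C1 double bond.

What should we anticipate before any energy goes on the board? The forecaster judged the electronics to be poorly matched. The forecaster reasoned that the acetyl group drains electron density from the diene and that the aldehyde is itself an electron-poor partner. It expected the aldehyde pi bond to be strong and reluctant to give way. The forecaster thought the attachment of O6 to C1 an unfavourable orientation. These points should push the barrier up. For the overall energy, the forecaster reasoned that two sigma bonds replace a carbon-carbon pi bond and a carbon-oxygen pi bond. It expected the conjugation of the acetyl group with the diene to be lost. The step should therefore be moderately exothermic.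

Now for numbers. On the board we write down the setting, unless another is named: electronic energy, ωB97M-V/def2-TZVP//B3LYP-D3(BJ)/def2-SVP, the gas phase, with a barrier measured from the separated molecules. For the climb itself the calculation gives a 28.1 kcal/mol barrier at ωB97M-V/def2-TZVP//B3LYP-D3(BJ)/def2-SVP in the gas phase, in electronic energy, above the separated molecules. The blind forecast of 33.0 kcal/mol for the barrier in electronic energy above the separated molecules at ωB97M-V/def2-TZVP//B3LYP-D3(BJ)/def2-SVP in the gas phase came out 4.9 kcal/mol too high.

We take this one saddle point and walk through the other kinds of energy, beginning from the bare electronic number. Zero-point energy is the energy of vibration that every molecule retains even in its lowest state. With that term in place we write a 30.3 kcal/mol barrier at ωB97M-V/def2-TZVP//B3LYP-D3(BJ)/def2-SVP in the gas phase, in electronic energy with zero-point energy, above the separated molecules. Enthalpy brings us to a 29.3 kcal/mol barrier at ωB97M-V/def2-TZVP//B3LYP-D3(BJ)/def2-SVP in the gas phase, in enthalpy, above the separated molecules. Free energy then takes us to a 43.6 kcal/mol barrier at ωB97M-V/def2-TZVP//B3LYP-D3(BJ)/def2-SVP in the gas phase, in free energy (harmonic, 1 atm), above the separated molecules. The treatment of the low modes gives a 44.4 kcal/mol barrier at ωB97M-V/def2-TZVP//B3LYP-D3(BJ)/def2-SVP in the gas phase, in free energy (low modes after Grimme, 1 atm), above the separated molecules. With the standard state in turn, the harmonic treatment gives a 41.7 kcal/mol barrier at ωB97M-V/def2-TZVP//B3LYP-D3(BJ)/def2-SVP in the gas phase, in free energy (harmonic, 1 M), above the separated molecules. The low-mode treatment gives a 42.5 kcal/mol barrier at ωB97M-V/def2-TZVP//B3LYP-D3(BJ)/def2-SVP in the gas phase, in free energy (low modes after Grimme, 1 M), above the separated molecules.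

Next we keep the structures and ask other levels of theory. One set of structures, the saddle point and the minima on both sides as optimised at B3LYP-D3(BJ)/def2-SVP, gives a barrier in electronic energy above the separated molecules in the gas phase of 22.9 kcal/mol at B3LYP-D3(BJ)/def2-SVP, 21.1 kcal/mol at PBE0-D3(BJ)/def2-SVP, 26.4 kcal/mol at ωB97X-D/def2-SVP and 28.1 kcal/mol at ωB97M-V/def2-TZVP. We write two of these gaps out. From B3LYP-D3(BJ)/def2-SVP to PBE0-D3(BJ)/def2-SVP//B3LYP-D3(BJ)/def2-SVP the barrier, counted from the separated molecules, falls by 1.8 kcal/mol; both barriers are in electronic energy in the gas phase. From B3LYP-D3(BJ)/def2-SVP to ωB97X-D/def2-SVP//B3LYP-D3(BJ)/def2-SVP the barrier, counted from the separated molecules, rises by 3.5 kcal/mol; both barriers are in electronic energy in the gas phase.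

The barrier, counted from the separated molecules, rises by 1.5 kcal/mol on the way from the gas phase into a conductor-like polarizable continuum model of toluene, at B3LYP-D3(BJ)/def2-SVP, in electronic energy, and the barrier, counted from the separated molecules, rises by 1.6 kcal/mol on the way from the gas phase into the SMD (solvation model based on density) continuum model of toluene, at B3LYP-D3(BJ)/def2-SVP, in electronic energy. Then the barrier, counted from the separated molecules, rises by 2.7 kcal/mol on the way from the gas phase into a conductor-like polarizable continuum model of acetonitrile, at B3LYP-D3(BJ)/def2-SVP, in electronic energy, and the barrier, counted from the separated molecules, rises by 2.2 kcal/mol on the way from the gas phase into the SMD (solvation model based on density) continuum model of acetonitrile, at B3LYP-D3(BJ)/def2-SVP, in electronic energy.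

That leaves the far side of the saddle point, where the ring stands closed. The path ends with a -21.5 kcal/mol reaction energy at ωB97M-V/def2-TZVP//B3LYP-D3(BJ)/def2-SVP in the gas phase, in electronic energy, between the minima at the two ends of the path. We also note a -19.0 kcal/mol reaction energy at B3LYP-D3(BJ)/def2-SVP in the gas phase, in electronic energy, between the minima at the two ends of the path. The calculation adds a -24.3 kcal/mol reaction energy at ωB97M-V/def2-TZVP//B3LYP-D3(BJ)/def2-SVP in the gas phase, in electronic energy, between the separate, relaxed molecules of the two sides. The blind forecast of -17.0 kcal/mol for the reaction energy in electronic energy between the separate, relaxed molecules of the two sides at ωB97M-V/def2-TZVP//B3LYP-D3(BJ)/def2-SVP in the gas phase came out 7.3 kcal/mol too high.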